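`CC(C)=C([NH3+:7])[O-:9].[OH2:1]`

Four bonds have to change in this step: H7-O1 and O9-H1 form, H7-N7 and O1-H1 break. Here is the reaction as drawn: `CC(C)=C([NH3+:7])[O-:9].[OH2:1]>>CC(C)=C([NH2:7])[OH:9].[OH2:1]`. As drawn, from left to right, this step is a proton transfer step of an addition of a nitrogen nucleophile to a heterocumulene (the proton moves in the zwitterion over one relay molecule).

Read the left-hand species from its carbon skeleton. Two methyl groups stand on one carbon, and that carbon is doubly bonded to a second carbon that carries both N7 and O9. N7 has three hydrogens on it, one of them H7, and bears a positive charge; O9 bears a negative charge and no hydrogen. The second partner is a single water molecule, with O1 holding H1 and a second hydrogen. On the right, N7 is an uncharged amino nitrogen, O9 carries the former H1, and O1 holds the former H7 in a new water molecule. So the water molecule takes one hydrogen from N7 and gives one to O9. No bond to carbon changes in this step; all four bonds that change run to H1 or H7.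

The open points for a chemist are where the top of the climb lies, how high it is, and in what order the bonds at H1 and H7 change. Unless something else is named, an energy here is an electronic energy at B3LYP-D3(BJ)/ma-def2-SVP (with p functions on hydrogen) in a conductor-like polarizable continuum model of water, and a barrier is counted from the complex of the two partners; the geometries were optimised in that medium too. The bond orders are of Wiberg's kind, in the IAO basis.

The atoms to watch along the path are H1 and H7, each with its two neighbours. At 4% of the stretch of the path in which the bonds change the electronic energy at B3LYP-D3(BJ)/ma-def2-SVP (with p functions on hydrogen) in a conductor-like polarizable continuum model of water is 0.9 kcal/mol above the complex of the two partners, with H7-O1 at 1.74 Å (bond order 0.12), O9-H1 at 1.54 Å (0.20), H7-N7 at 1.05 Å (0.77), O1-H1 at 1.02 Å (0.68).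

Where does the transition state lie? The transition state comes at 39% of the stretch of the path in which the bonds change.

How high is the climb to that point? The calculation gives a barrier in electronic energy above the complex of the two partners at B3LYP-D3(BJ)/ma-def2-SVP (with p functions on hydrogen) in a conductor-like polarizable continuum model of water that comes to 6.5 kcal/mol. Beside it stands a barrier in electronic energy above the complex of the two partners at ωB97M-V/def2-TZVP//B3LYP-D3(BJ)/ma-def2-SVP (with p functions on hydrogen) in a conductor-like polarizable continuum model of water that comes to 7.5 kcal/mol.

How far have the four bonds moved there? The four forming and breaking bonds have made 43% of their change in bond order at the transition state, on average: by that measure (under 40% early, over 60% late) it is central; where it lies on the way, in per cent of the stretch, is another measure.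

Which of the bonds at H1 and H7 has come further there? O1-H1 is further along than H7-N7 at the transition state, and O9-H1 is further along than H7-O1 at the transition state. For the pair at H7, H7-O1 and H7-N7 are about equally far along at the transition state.

Do the bonds change together or one after the other? Along the path O1-H1 changes before H7-N7, and along the path H7-O1 and H7-N7 change together. Along the path the bonds change in one stage. On the side of H7, H7-O1 reaches half of its change at 50% of the stretch of the path in which the bonds change, and H7-N7 reaches half of its change at 51% of that stretch.

The next atom to watch is O1. At 75% of the stretch of the path in which the bonds change the electronic energy at B3LYP-D3(BJ)/ma-def2-SVP (with p functions on hydrogen) in a conductor-like polarizable continuum model of water is 2.7 kcal/mol below the complex of the two partners, with H7-O1 at 1.01 Å (bond order 0.68), O9-H1 at 0.99 Å (0.71), H7-N7 at 1.65 Å (0.20), O1-H1 at 1.62 Å (0.15). At 75% of that stretch the path is not yet at its end: the energy there lies 3.5 kcal/mol above the minimum at the product end of the path. The step carries a reaction energy in electronic energy between the minima at the two ends of the path at B3LYP-D3(BJ)/ma-def2-SVP (with p functions on hydrogen) in a conductor-like polarizable continuum model of water that comes to -6.2 kcal/mol.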